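At the reactant end of the path no bond has started to change, and the whole step can be read from its two structures: `O=[C:4]=[CH:6]/[CH:7]=[C:9](/C1CCCC1)[CH:8]=[CH2:1]>>O=[C:4]1[CH2:1][CH:8]=[C:9](C2CCCC2)[CH:7]=[CH:6]1`. The step drawn here, read from left to right, is a six-electron ring closure of a dienylketene to a cyclohexa-2,4-dienone.

What is the molecule at this end? It is one open chain of six carbon atoms with a cyclopentyl group as its branch. C4 is the ketene carbon: it carries the oxygen through a double bond, has no hydrogen, and is doubly bonded to C6 as well. C6 carries one hydrogen and is singly bonded to C7. C7, also with one hydrogen, is doubly bonded to C9. C9 is singly bonded to C8, which carries one hydrogen and is doubly bonded to C1, the methylene end of the chain. As drawn, C6 and C8 stand on the same side of the C7-C9 double bond.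

Which new bond does the product demand? The two ends of the chain are apart in the reactant and joined in the product, so C4-C1 forms. It is the one new bond of the step, and nothing breaks. The product carries a six-membered ring that holds a ketone.

What becomes of the bonds between those two ends? Each of them changes its order. C4-C6 drops to a single bond. C7-C9 drops to a single bond. C8-C1 drops to a single bond. C6-C7 rises to a double bond. C9-C8 rises to a double bond. The double bonds of the chain have thus moved along by one position, and the carbon-oxygen double bond stays on C4 as the ketone.

What does this particular molecule bear at the reacting atoms? C4 carries the oxygen and no other group. C1 carries two hydrogens and no other group, and in the product it is a ring methylene bonded to C4 and C8. The one substituent of the chain is the cyclopentyl group on C9, joined through a single ring carbon. C9 stands two bonds from C1 and three bonds from C4. C6, C7 and C8 carry hydrogen alone. In the product the cyclopentyl group is still on C9, which is now doubly bonded to C8 and singly bonded to C7.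

How far a bond has come means the share that it has made of its change in Wiberg bond order between the path's two ends; energies are electronic, at B3LYP-D3(BJ)/def2-SVP, in the gas phase, counted from the minimum at the reactant end of the path. The step has a barrier of 7.0 kcal/mol and a reaction energy of -30.0 kcal/mol. At the saddle point C4-C1 measures 2.20 Å (bond order 0.29).

At the saddle point the forming bond has come 28% of its way; its class, 94 steps computed alike, has a median of 28%, with eight of ten from 25% to 29%: this step lies at that median. These steps split at their median reaction energy, -28.2 kcal/mol: the more downhill half has its saddle points at a median of 27%, the other half at 28%: in this class the two halves do not part clearly; this step is of the more downhill half. Its class beside two others computed alike, in the order of their median reaction energies; each gives that median and the median of how far the bonds have come at the saddle points: 45 steps of the kind an addition of a singlet carbene to an alkyne (a cyclopropene forms): -66.8 kcal/mol, 26%; this step's own class, 94 steps: -28.2 kcal/mol, 28%; 158 steps of the kind a loss of carbon monoxide from a furan-2,3-dione to an alpha-oxoketene: +18.8 kcal/mol, 69%.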